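Start with what the forecaster could see, and what not. It had the drawn reaction, `CC(C)C[C@H:7]([O:1][CH:4]=[CH2:3])[CH:2]=[CH2:5]>>CC(C)C/[CH:7]=[CH:2]/[CH2:5][CH2:3][CH:4]=[O:1]`, the list of bonds that change, and the level and medium of the calculation. It had no energy, no length and no bond order. You are in the same position for a moment, so read the structures with me.

The reactant `[CH2:3]=[CH:4][O:1][C@H:7]([CH:2]=[CH2:5])CC(C)C` carries on C7 an isobutyl group, the oxygen O1 and a vinyl group made of C2 and C5. On the other side of O1 stands a second vinyl group, C4 and C3. What must happen on the way to `CC(C)C/[CH:7]=[CH:2]/[CH2:5][CH2:3][CH:4]=[O:1]`? C3-C5 forms and O1-C7 breaks. C4-O1 rises to a double bond and so does C7-C2. C3-C4 drops to a single bond, and C2-C5 drops to a single bond as well. Count the atoms involved and you find six, and they can close a ring.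

How did the forecaster go on from there? The forecaster reasoned that a carbonyl group and a new carbon-carbon single bond are bought at the price of weaker bonds, so that the step should release energy. From that release it inferred that the transition state would be early. For the barrier, the forecaster thought of simple ethers of this kind rearranging on moderate heating. It expected the alkyl group on C7 to take the barrier down a little by supporting positive character at C7. It also assumed that the functional used for the energies would give a value above that of the functional used for the geometry. For the geometry, the forecaster pictured a long forming bond C3-C5 and a stretched O1-C7. It guessed that the alkyl group on C7 would push the carbon-oxygen distance toward the longer side of its range.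

Now to the calculation. The reacting atoms form a ring of six atoms at the saddle point, in a chair shape, and the path has a single stage. The optimised saddle point has a single imaginary frequency of 388i cm-1. How long is the forming bond there? You find C3-C5 measuring 2.40 Å at the transition state, against C3-C5 measuring 1.54 Å at the product end of the path. On that distance, the blind forecast of 2.25 Å for C3-C5 at the transition state is 0.15 Å shorter than the calculated value and counts as a hit. And the breaking bond? It starts with O1-C7 measuring 1.44 Å at the reactant end of the path, and the saddle point shows O1-C7 measuring 1.94 Å at the transition state. The forecast of 1.92 Å for O1-C7 is 0.02 Å shorter than the calculated value and counts as a hit.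

Next comes the energy, and a convention is needed for it: the level is ωB97X-D/def2-SVP//B3LYP-D3(BJ)/def2-SVP in the gas phase and the energies are given in free energy (harmonic, 1 M), unless something else is named; a barrier is counted from the reactant at its lowest located minimum. What does the climb come to? The computed answer is a 32.6 kcal/mol barrier in free energy (harmonic, 1 M) above the reactant at its lowest located minimum at ωB97X-D/def2-SVP//B3LYP-D3(BJ)/def2-SVP in the gas phase. For this height, the blind forecast of 27.0 kcal/mol for the barrier in free energy (harmonic, 1 M) above the reactant at its lowest located minimum at ωB97X-D/def2-SVP//B3LYP-D3(BJ)/def2-SVP in the gas phase lies 5.6 kcal/mol under the calculated value. The step as a whole has a -19.9 kcal/mol reaction energy in free energy (harmonic, 1 M) between the separate, relaxed molecules of the two sides at ωB97X-D/def2-SVP//B3LYP-D3(BJ)/def2-SVP in the gas phase.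

Where on the way does the saddle point stand? To ask that you need a measure of how far each bond has come: charges are IAO charges and bond orders are Wiberg bond orders in the IAO basis, at B3LYP-D3(BJ)/def2-SVP. By this measure C3-C5 stands at 29% of its change in bond order at the transition state, while O1-C7 stands at 55% of its change in bond order. For the pair, the two forming and breaking bonds have made 42% of their change in bond order on average. As to the position, the blind forecast that the transition state would be early does not hold: the saddle point is central.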